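The bonds to be made and broken, named by their atom labels, stand in the drawing: `CO[C@@H]1[C@@H](C#N)[C@H:5]2[C:8](=O)[O:3][C@@H:7]1[CH:1]=[CH:2]2>>O=[C:8]=[O:3].CO[C@@H]1[C@@H](C#N)[CH:5]=[CH:2][CH:1]=[CH:7]1`. As drawn, from left to right, this step is a retro-Diels-Alder loss of carbon dioxide from the bicyclic adduct of a 2-pyrone and an alkene.

The reactant is `CO[C@@H]1[C@@H](C#N)[C@@H:5]2[CH:2]=[CH:1][C@H:7]1[O:3][C:8]2=O`, a bicyclic lactone with C5 and C7 as its bridgeheads, each bearing one hydrogen. Three bridges join them. One is the lactone link, which runs from C5 through the carbonyl carbon C8 and the ring oxygen O3 to C7. Another is the alkene of C1 and C2, with C2 bonded to C5 and C1 bonded to C7. The remaining bridge is a saturated pair of carbons: the one bonded to C5 bears the cyano group, and the one bonded to C7 bears the methoxy group. Two bonds break, C5-C8 and C7-O3, and no pair of separate atoms becomes bonded. The lactone link leaves as carbon dioxide, `O=[C:8]=[O:3]`. In it, O3-C8 rises to a double bond. The six-membered ring that remains is the cyclohexadiene `CO[C@H]1[CH:7]=[CH:1][CH:2]=[CH:5][C@@H]1C#N`. In this ring, C5-C2 and C1-C7 rise to double bonds, C2-C1 drops to a single bond, and C5 and C7 are alkene carbons bearing one hydrogen each.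

In the steps of this class one molecule passes through the saddle point; either barrier is a height above the reactant at its lowest located minimum; energies, harmonic frequencies and geometries are from B3LYP-D3(BJ)/def2-SVP, gas phase. Zero-point energy is what a molecule's vibrations keep at absolute zero; a barrier takes in its change from starting point to saddle point. For this step the calculation gives 33.7 kcal/mol in electronic energy and 31.1 kcal/mol with zero-point energy: its correction is -2.6 kcal/mol. Among 413 steps of this class the correction runs from -2.7 kcal/mol to -2.4 kcal/mol in four cases of five, with -2.6 kcal/mol as its median; the step told here lies inside that range. The rule to carry over: electronic barrier less 2.6 kcal/mol gives the barrier with zero-point energy, within 0.2 kcal/mol for at least four in five counted steps. For this step the median correction gives 31.1 kcal/mol, the computed barrier 31.1 kcal/mol: a gap of 0.0 kcal/mol, inside the margin. B3LYP-D3(BJ)/def2-SVP puts this step's electronic barrier too low: on the same geometries ωB97M-V/def2-TZVP gives 40.7 kcal/mol.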